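`C[C@H:4]1[C:2](=[O:5])[CH2:7][CH:1]=[C:6]1c1cccc(C#N)c1`

Let's begin with what you can read off the drawing. The ring has five members, and the carbonyl carbon C2 sits between two neighbours: C4, which carries a methyl group, and C7, a plain methylene. C6, the ring partner of C4, carries the aryl ring with its cyano group. Here is the step: `C[C@H:4]1[C:2](=[O:5])[CH2:7][CH:1]=[C:6]1c1cccc(C#N)c1>>C/[CH:4]=[C:6](\c1cccc(C#N)c1)[CH:1]=[CH2:7].[C-:2]#[O+:5]`.

The step drawn here, read from left to right, is a cheletropic loss of carbon monoxide from a cyclic ketone to a diene.

Which bonds have to change? C4-C2 and C7-C2 break, and C2 leaves with O5 as carbon monoxide. C6-C1 drops to a single bond, while C4-C6 and C1-C7 each rise to a double bond.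

What might you predict from the structures alone? The forecaster pictured both bonds to C2 stretching in one motion. It expected the main cost to lie in stretching two carbon-carbon single bonds at once. The forecaster reasoned that groups not attached to C2 would hardly touch the barrier. For the overall balance, the forecaster reasoned that two new double bonds and the triple bond of carbon monoxide would repay the two lost single bonds and the carbonyl double bond, mistakenly leaving out the C6-C1 π bond, which is also lost. It reasoned that conjugation with the aryl ring would tip the balance toward the products.

Now we need one convention: barriers are counted from the reactant at its lowest located minimum; unless something else is named they are given in electronic energy, in the gas phase, at ωB97M-V/def2-TZVP//B3LYP-D3(BJ)/def2-SVP. So how high is the barrier? The calculation gives a barrier in electronic energy above the reactant at its lowest located minimum at ωB97M-V/def2-TZVP//B3LYP-D3(BJ)/def2-SVP in the gas phase that comes to 55.3 kcal/mol.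

The blind forecast of 45.0 kcal/mol for the barrier in electronic energy above the reactant at its lowest located minimum at ωB97M-V/def2-TZVP//B3LYP-D3(BJ)/def2-SVP in the gas phase was 10.3 kcal/mol too low.

Let's walk through the kinds of energy. The next stop is a barrier in electronic energy with zero-point energy above the reactant at its lowest located minimum at ωB97M-V/def2-TZVP//B3LYP-D3(BJ)/def2-SVP in the gas phase that comes to 52.7 kcal/mol. Then comes a barrier in enthalpy above the reactant at its lowest located minimum at ωB97M-V/def2-TZVP//B3LYP-D3(BJ)/def2-SVP in the gas phase that comes to 53.1 kcal/mol. Among the free energies, you start with a barrier in free energy (harmonic, 1 atm) above the reactant at its lowest located minimum at ωB97M-V/def2-TZVP//B3LYP-D3(BJ)/def2-SVP in the gas phase that comes to 52.3 kcal/mol.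

Going from electronic energy to free energy (harmonic, 1 atm) at B3LYP-D3(BJ)/def2-SVP in the gas phase lowers the barrier, counted from the reactant at its lowest located minimum, by 3.0 kcal/mol.

What of the low modes? Their treatment after Grimme gives a barrier in free energy (low modes after Grimme, 1 atm) above the reactant at its lowest located minimum at ωB97M-V/def2-TZVP//B3LYP-D3(BJ)/def2-SVP in the gas phase that comes to 52.3 kcal/mol.

And the standard state? It fixes the concentration or pressure that every species is taken to have when a free energy is quoted. Switching it gives a barrier in free energy (harmonic, 1 M) above the reactant at its lowest located minimum at ωB97M-V/def2-TZVP//B3LYP-D3(BJ)/def2-SVP in the gas phase that comes to 52.3 kcal/mol. Switching both settings leaves you with a barrier in free energy (low modes after Grimme, 1 M) above the reactant at its lowest located minimum at ωB97M-V/def2-TZVP//B3LYP-D3(BJ)/def2-SVP in the gas phase that comes to 52.3 kcal/mol.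

Where does the count start? A second starting point gives a barrier in electronic energy above the minimum at the reactant end of the path at ωB97M-V/def2-TZVP//B3LYP-D3(BJ)/def2-SVP in the gas phase that comes to 55.3 kcal/mol.

Where does the step lead? The step has a reaction energy in electronic energy between the minima at the two ends of the path at ωB97M-V/def2-TZVP//B3LYP-D3(BJ)/def2-SVP in the gas phase that comes to 24.8 kcal/mol. You also find a reaction energy in electronic energy between the minima at the two ends of the path at B3LYP-D3(BJ)/def2-SVP in the gas phase that comes to 29.2 kcal/mol. The calculation shows a reaction energy in electronic energy between the separate, relaxed molecules of the two sides at ωB97M-V/def2-TZVP//B3LYP-D3(BJ)/def2-SVP in the gas phase that comes to 24.8 kcal/mol.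

The blind forecast of -3.0 kcal/mol for the reaction energy in electronic energy between the separate, relaxed molecules of the two sides at ωB97M-V/def2-TZVP//B3LYP-D3(BJ)/def2-SVP in the gas phase was 27.8 kcal/mol too low.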